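What would a forecaster think first on seeing `CC[C:2](/[CH:5]=[CH:8]\C)=[O:1].C[CH:7]=[CH2:4]>>CC[C:2]1=[CH:5][C@H:8](C)[CH2:4][C@@H:7](C)[O:1]1`? As drawn, from left to right, this step is a hetero-Diels-Alder reaction of a heterodiene with an alkene. Partner A is `C/[CH:8]=[CH:5]\[C:2](=[O:1])CC`, which bears O1, C2, C5 and C8, and partner B is `[CH2:4]=[CH:7]C`, which bears C4 and C7. Partner A carries an ethyl group on C2 and a methyl group on C8, and partner B carries a methyl group on C7. Two bonds form, C8-C4 and O1-C7, and they close a ring of six atoms that holds O1, C2, C5, C8, C4 and C7. In the product C5-C2 has risen to a double bond, while C8-C5, C2-O1 and C4-C7 have each dropped to a single bond.

The first thought would be that the step should be slow in the gas phase, with a plain alkene as one partner. The forecaster reasoned that neither partner would be strongly polarized, with a single methyl group on partner B and only alkyl groups on partner A. It reasoned that the orbital gap would therefore stay large. The forecaster thought that the cis geometry of partner A would add some cost of its own, and it thought that the methyl group on C8 would add a further cost. The forecaster concluded that these costs would make the climb a hard one.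

The forecaster expected the two new bonds to differ at the transition state. It reasoned that the methyl group on C7 would push electron density toward C4, and it argued that C8 would serve as the electrophilic end of partner A. The forecaster concluded that the carbon-carbon bond would form ahead of the carbon-oxygen bond. It expected positive character to gather on C7, and, mistaking the carbonyl oxygen for a soft centre when it is a hard one, it expected that oxygen to keep O1-C7 long. It guessed a distance for each bond, and it guessed the clearly greater one for O1-C7. The forecaster judged that a moderate release of energy and one long bond would put the transition state at the centre of the path, neither early nor late.

Now the calculation. The located transition state is endo, and the reacting atoms form a ring of six atoms there. This saddle point has a single imaginary frequency of 502i cm-1, and the path has a single stage. The optimised structure has C8-C4 at 2.03 Å at the transition state. The forecast of 2.05 Å for C8-C4 was 0.02 Å too long, which counts as a hit. The second new bond comes out with O1-C7 at 2.22 Å. The forecast of 2.55 Å for O1-C7 was 0.33 Å too long. The ring of the product closes with C8-C4 at 1.54 Å at the product end of the path and O1-C7 at 1.43 Å.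

Distances are one measure of progress, and bonding is another; the bond orders are of Wiberg's kind, in the IAO basis and the charges are IAO charges, at B3LYP-D3(BJ)/def2-SVP. The saddle point carries a C8-C4 bond order of 0.48 at the transition state and an O1-C7 bond order of 0.27. On the scale of the whole path, C8-C4 stands at 48% of its change in bond order, while O1-C7 stands at 29% of its change in bond order. The two forming bonds have made 38% of their change in bond order on average. The blind forecast that the transition state would be central does not hold: the transition state is early. The motion across the saddle point is shared out as well: of the stretching of the two forming bonds in the imaginary mode, C8-C4 makes up 72%, and of the stretching of the two forming bonds in the imaginary mode, O1-C7 makes up 28%. Inside partner A the computed structure shows a C5-C2 bond order of 1.35 at the transition state, a C8-C5 bond order of 1.36 and a C2-O1 bond order of 1.49. Inside partner B it shows a C4-C7 bond order of 1.46.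

Between the partners, partner A has taken up 0.18 e of charge at the transition state, and partner B has given up 0.18 e of charge at the transition state. At the oxygen of partner A the calculation sets O1 with a charge of -0.43 e at the reactant end of the path beside O1 with a charge of -0.47 e at the transition state. At the methyl-bearing end of the same partner it sets C8 with a charge of -0.06 e at the reactant end of the path beside C8 with a charge of -0.02 e at the transition state.

The energies come last, and here the level is ωB97M-V/def2-TZVP//B3LYP-D3(BJ)/def2-SVP in the gas phase, energies are told in electronic energy and a barrier is measured from the separated molecules, save where something else is named. The two ends of the step are separated by a reaction energy that comes to -31.4 kcal/mol in electronic energy between the separate, relaxed molecules of the two sides at ωB97M-V/def2-TZVP//B3LYP-D3(BJ)/def2-SVP in the gas phase. On the way to the saddle point each partner must be bent out of its relaxed shape, and the two then interact. The electronic distortion energy of partner A at B3LYP-D3(BJ)/def2-SVP in the gas phase, 23.9 kcal/mol, is larger than that of partner B, 11.2 kcal/mol. The 23.9 kcal/mol of electronic energy to distort partner A, the 11.2 kcal/mol of electronic energy to distort partner B and the electronic interaction energy of -13.4 kcal/mol between them add up to the barrier of 21.7 kcal/mol in electronic energy above the separated molecules at B3LYP-D3(BJ)/def2-SVP in the gas phase. For the climb as a whole, the calculation arrives at a barrier that comes to 27.6 kcal/mol in electronic energy above the separated molecules at ωB97M-V/def2-TZVP//B3LYP-D3(BJ)/def2-SVP in the gas phase. The blind forecast of 28.0 kcal/mol for the barrier in electronic energy above the separated molecules at ωB97M-V/def2-TZVP//B3LYP-D3(BJ)/def2-SVP in the gas phase was 0.4 kcal/mol too high, which counts as a hit.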